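Which groups sit on the reacting atoms? The step as drawn is `[CH2:5]=[S+:6][O-:8].N#C[C:2]#[C:3]C#N>>N#C[C:2]1=[C:3](C#N)[O:8][S:6][CH2:5]1`. As drawn, from left to right, this step is a 1,3-dipolar cycloaddition of a sulfine (a thiocarbonyl oxide) to an alkyne.

What are the two partners? In the sulfine, C5 is a methylene end with two hydrogens, double-bonded to S6. S6 bears the formal positive charge, and O8, attached to S6, bears the formal negative one. In the alkyne, C2 and C3 are the two ends of the triple bond, and each carries one cyano group.

What stands on the right? One neutral molecule, `N#C[C:2]1=[C:3](C#N)[O:8][S:6][CH2:5]1`: a five-membered ring of C2, C3, O8, S6 and C5, with three carbons, one oxygen and one sulfur.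

Which bonds change? Two bonds form: C5-C2 and O8-C3. No bond breaks as drawn. C5-S6 drops to a single bond, and C2-C3 drops to a double bond. The formal charges on S6 and O8 are gone.

A reaction energy is the difference between the separate, relaxed molecules of the two sides; electronic energies in the gas phase are used throughout; one set of geometries, optimised at B3LYP-D3(BJ)/def2-SVP, serves both levels.

This step's reaction energy is -61.6 kcal/mol at B3LYP-D3(BJ)/def2-SVP and -53.7 kcal/mol at ωB97M-V/def2-TZVP: the reaction energy shifts by +7.9 kcal/mol.

In this class, with 679 steps counted, shifts run from +9.0 kcal/mol to +13.7 kcal/mol in eight cases of ten, with a median of +11.6 kcal/mol; this step is among those counted and lies under that span.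

For a further step of this class, the class's rule gives that step's reaction energy at ωB97M-V/def2-TZVP as the one at B3LYP-D3(BJ)/def2-SVP plus 11.6 kcal/mol, with a margin of 2.6 kcal/mol (how far that span reaches from its median); the margin tells how well the one level can stand in for the other in this class, not how accurate either is.

Worked on this step, -61.6 kcal/mol plus 11.6 kcal/mol makes -50.0 kcal/mol, against -53.7 kcal/mol at ωB97M-V/def2-TZVP, 3.7 kcal/mol away, outside the margin.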